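`FC(F)(F)[C:4]([CH:1]=[CH2:2])=[CH2:7].Fc1ccc(C[CH:9]=[O:3])cc1`

Question: what does exchanging the trifluoromethyl group on C4 for a formyl group do to the barrier of this ring closure, and what does each transition state look like?

The trifluoromethyl member is drawn as `FC(F)(F)[C:4]([CH:1]=[CH2:2])=[CH2:7].Fc1ccc(C[CH:9]=[O:3])cc1>>Fc1ccc(C[C@@H:9]2[CH2:2][CH:1]=[C:4](C(F)(F)F)[CH2:7][O:3]2)cc1`, and the formyl member as `O=C[C:4]([CH:1]=[CH2:2])=[CH2:7].Fc1ccc(C[CH:9]=[O:3])cc1>>O=C[C:4]1=[CH:1][CH2:2][C@@H:9](Cc2ccc(F)cc2)[O:3][CH2:7]1`. The aldehyde `[O:3]=[CH:9]Cc1ccc(F)cc1` is the same in both, and its carbonyl carbon C9 carries a methylene linked to a para-fluorophenyl ring. The diene has two methylene ends, C2 and C7. The varied group stands on C4, which lies between C1 and C7. Two bonds form: C2-C9 and C7-O3. C7 is joined to O3 and C2 to C9, so a ring of six atoms closes. In the same step C9-O3 drops to a single bond, C1-C4 rises to a double bond, and C2-C1 and C4-C7 drop to single bonds. The change therefore sits on an atom that gains no new bond, right next to C7, which does.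

The forecaster thought that a carbonyl partner would react faster with a more electron-rich diene. From the structures one would expect both groups to pull electron density out of the diene. The forecaster reasoned that the trifluoromethyl group would withdraw by induction alone and would offer no conjugation to stabilise partial charges in the transition state. It reasoned that the formyl group could spread such charge through its conjugation with the diene. The forecaster concluded that the formyl member would have the lower barrier by a moderate margin.

What follows is electronic energy at ωB97M-V/def2-TZVP on geometries from B3LYP-D3(BJ)/def2-SVP in the gas phase, with each barrier counted from the separated molecules, wherever nothing else is named. Each member's transition state is the exo one; the endo paths are not compared here. The blind forecast that the formyl member would have the lower barrier holds: the barrier in electronic energy above the separated molecules at ωB97M-V/def2-TZVP//B3LYP-D3(BJ)/def2-SVP in the gas phase for the trifluoromethyl member, 23.0 kcal/mol, is higher than that for the formyl member, 20.9 kcal/mol. In the calculation, the barrier in electronic energy above the separated molecules at ωB97M-V/def2-TZVP//B3LYP-D3(BJ)/def2-SVP in the gas phase of the formyl member lies 2.1 kcal/mol below that of the trifluoromethyl member. On the size of that gap, the blind forecast of 2.5 kcal/mol for the gap by which the formyl member would lie below the other, both barriers taken in electronic energy above the separated molecules at ωB97M-V/def2-TZVP//B3LYP-D3(BJ)/def2-SVP in the gas phase, came out 0.4 kcal/mol too large, which counts as a hit.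

Now the transition states. The group sits next to C7. The next bond to ask about is C7-O3, and then C2-C9 at the other end of the diene. Bond orders are Wiberg bond orders in the IAO basis, at B3LYP-D3(BJ)/def2-SVP. For these two bonds and their progress, the two members are about the same in the C2-C9 distance, the C7-O3 distance, the mean share of their change in bond order that the two forming bonds have made and the synchronicity, all at the transition state. At the transition state of the formyl member, C2-C9 and C7-O3 are about equally far along. On the position along the path, the transition state is central in both members.

The step ends at the rings `Fc1ccc(C[C@@H]2CC=C(C(F)(F)F)CO2)cc1` and `O=CC1=CC[C@@H](Cc2ccc(F)cc2)OC1`. Between these end points and the starting molecules, the reaction energy in electronic energy between the separate, relaxed molecules of the two sides at ωB97M-V/def2-TZVP//B3LYP-D3(BJ)/def2-SVP in the gas phase for the formyl member, -32.4 kcal/mol, is lower than that for the trifluoromethyl member, -30.9 kcal/mol. With the method that supplied the geometries, the barrier in electronic energy above the separated molecules at B3LYP-D3(BJ)/def2-SVP in the gas phase for the trifluoromethyl member, 17.1 kcal/mol, is higher than that for the formyl member, 14.9 kcal/mol.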